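In `C[C:2]([CH3:5])=[C:3](C)[N-:8][N+:7]#[C:10]c1cccc(F)c1>>C[C:2](=[CH2:5])/[C:3](C)=[N:8]\[N:7]=[CH:10]\c1cccc(F)c1`, the bond to be made is H5-C10 and the bond to be broken is H5-C5. As drawn, from left to right, this step is a [1,6] shift of hydrogen from a methyl group, cis to the dipole on the far carbon of the vinyl group, to the nitrile carbon of an N-vinyl nitrile imine, giving an azine. This shift is one of two rival steps of this nitrile imine, and this calculation does not show it to beat the other, ring closure to a 4H-pyrazole. The reactant is a neutral molecule with separated formal charges: N7 carries the positive charge and N8 the negative one, and a single bond joins these two nitrogen atoms. C10 is bonded to N7 by a triple bond. It bears no hydrogen, and its one substituent is a phenyl ring with a fluorine atom in the meta position. N8 is bonded to C3, which bears a methyl group and is double-bonded to C2. C2 carries two methyl groups, and the carbon of one of them, C5, holds H5 among its three hydrogens. The chain from C5 to C10 runs through C2, C3, N8 and N7, and H5 passes from one end of that chain to the other. Along the chain, C5-C2 rises to a double bond, C2-C3 drops to a single bond, C3-N8 rises to a double bond, and N7-C10 drops to a double bond. In the product, which has no formal charges, C5 is a methylene end and C10 bears the former H5 beside its aromatic ring. Counted from the reactant at its lowest located minimum: electronic energies, gas phase, geometries from B3LYP-D3(BJ)/def2-SVP throughout. From B3LYP-D3(BJ)/def2-SVP to ωB97M-V/def2-TZVP this step's barrier goes from 22.9 kcal/mol to 23.0 kcal/mol: by +0.1 kcal/mol. The 99 steps of its class computed alike show +1.3 kcal/mol in the median for that change, eight of ten between -0.2 kcal/mol and +2.3 kcal/mol: this step lies inside that span. The median move of the class, +1.3 kcal/mol, falls short of the allowance in size, so the allowance weighs more; for a next step of this class computed alike, add the class's median to its barrier at B3LYP-D3(BJ)/def2-SVP and allow 1.5 kcal/mol either way for the barrier at ωB97M-V/def2-TZVP: in the class itself that held for eight of ten or more of the steps. Left as they are, this step's two barriers are 0.1 kcal/mol apart; counting the median in, the sum is 24.2 kcal/mol, the distance 1.2 kcal/mol: within the allowance; here the barrier at B3LYP-D3(BJ)/def2-SVP taken as it is lies nearer than the sum. The 99 steps counted include this step.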